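Look at this step with the forecaster: `o1cccc1C(=O)Nc1ccc(cc1)Nc1nc[n:4]c2c1cnn2C.C[CH2:3][Br:9]>>c1(C(Nc2ccc(Nc3c4c(n(nc4)C)[n+:4]([CH2:3]C)cn3)cc2)=O)ccco1.[Br-:9]`. What strikes you on seeing these structures? The forecaster thought of charge: two neutral partners would become a cation and an anion.

As drawn, the step is a displacement of halide from an alkyl halide by a pyridine-type ring nitrogen.

Read the drawing with care. In the reactants C3 holds Br9. In the products C3 is bonded to N4, which carries a formal positive charge, and Br9 is a bromide ion. N4-C3 forms and C3-Br9 breaks.

What would hold that separating charge together? The forecaster expected only the attraction within the pair to stabilise it, and it reasoned that this would push the barrier up. How good a nucleophile should N4 be? The forecaster judged it a fairly weak one, a pyrimidine-type nitrogen in an electron-poor fused ring. The anilino group and the pyrazole part should help a little, but neither should make N4 as good as a simple pyridine. What about the surroundings of the reacting atoms? The methyl group on the neighbouring pyrazole nitrogen was expected to hinder the approach, and the extra methyl on C3 should hinder the backside attack as well. The forecaster argued that the large conjugated substrate could spread the positive charge, which would offset part of this.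

And the geometry? The forecaster pictured a late transition state, with much of the charge transferred. It reasoned that C3-Br9 would be strongly stretched. N4-C3 should be fairly short, and it should stay clearly longer than in the product.

Now you can turn to the calculation. The neural network potential OrbMol v2 provided coordinates and energies. Barriers count from the two partners' complex, as gas-phase free energy (Grimme's treatment of low modes, at 298 K and 1 atm), if nothing else is said.

How high is the climb, then? The calculation lands on a barrier of 36.7 kcal/mol. The blind forecast of 33.0 kcal/mol for the barrier was 3.7 kcal/mol too low. The path started from a single starting conformer.

How far have the two bonds changed at the saddle point? GFN2-xTB provided both the charges and the Wiberg bond orders. The computed structure carries a bond order of 0.38 for N4-C3 in the transition state and a bond order of 0.50 for C3-Br9.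

Which length should you look at next? Take the bond to bromine. The optimised structures give a C3-Br9 distance of 1.96 Å at the path's start and C3-Br9 measuring 2.55 Å at the transition state. The guess of 2.55 Å for C3-Br9 came out right to the printed digit.

And the new bond to the ring nitrogen? Here the optimised structures show N4-C3 measuring 1.49 Å at the path's end and N4-C3 measuring 1.93 Å at the saddle point. The guess of 2.00 Å for N4-C3 turned out 0.07 Å too long. The potential imitates ωB97M-V in def2-TZVPD.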